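The bonds that have to break in `CC(C)(C)[C:8]1=[CH:1][C@H:11]2[O:9][C:2](=O)[C@:5]1(F)[CH:3]=[CH:6]2>>O=[C:2]=[O:9].CC(C)(C)[c:8]1[c:5](F)[cH:3][cH:6][cH:11][cH:1]1` are two: C5-C2 and C11-O9. The step drawn here, read from left to right, is a retro-Diels-Alder loss of carbon dioxide from the bicyclic adduct of a 2-pyrone and an alkyne.

What is the reactant? It is a bicycle with C5 and C11 as bridgeheads, joined by three bridges of two atoms each: C8 and C1, C3 and C6, C2 and O9. C8-C1 and C3-C6 are drawn as double bonds. C2 carries a carbonyl oxygen and is joined to the ring oxygen O9, making this bridge a lactone link.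

What sits at the reacting atoms? C5 bears a fluorine atom and C11 a hydrogen atom. C8, the neighbour of C5, bears a tert-butyl group.

What is new in the products? C2 leaves with O9 and the carbonyl oxygen as carbon dioxide, and O9-C2 rises to a double bond. The six carbons C5, C8, C1, C11, C6 and C3 now make up a benzene ring: C5-C3, C5-C8, C6-C11 and C11-C1 gain double-bond character. The fluorine atom and the tert-butyl group stand on adjacent ring carbons.

Geometries from B3LYP-D3(BJ)/def2-SVP; on them electronic energies in the gas phase, barriers from the reactant at its lowest located minimum. -0.4 kcal/mol: by so much this step's barrier moves from M06-2X/def2-TZVP, 18.2 kcal/mol, to ωB97M-V/def2-TZVP, 17.8 kcal/mol. In its class, 357 steps computed alike, the same change comes to -0.4 kcal/mol in the median and to between -0.7 kcal/mol and -0.1 kcal/mol in eight of ten: this step lies inside that span. To estimate the barrier at ωB97M-V/def2-TZVP of a next step computed alike, take its barrier at M06-2X/def2-TZVP, add the median of the class and keep 0.3 kcal/mol as allowance; eight of ten or more of the counted steps lay inside. This step's own barriers, 18.2 kcal/mol at M06-2X/def2-TZVP and 17.8 kcal/mol at ωB97M-V/def2-TZVP, differ by 0.4 kcal/mol; the class's median added gives a sum of 17.8 kcal/mol, 0.0 kcal/mol away: within the allowance. This step is itself among the 357 steps counted.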